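The question is which bonds change in the step `Br[C:3]#[N+:9][O-:6].CS(=O)(=O)[C:8](C)=[CH2:5]>>CS(=O)(=O)[C@@:8]1(C)[O:6][N:9]=[C:3](Br)[CH2:5]1`, how far they have come at the transition state and how high its barrier stands.

C3 carries a bromine atom and is triple-bonded to N9, which carries O6. C8 carries a methyl group and a methylsulfonyl group, and it is double-bonded to the methylene end C5. The step drawn here, read from left to right, is a 1,3-dipolar cycloaddition of a nitrile oxide to an alkene. Partner A is `[O-:6][N+:9]#[C:3]Br`, which bears C3, O6 and N9, and partner B is `[CH2:5]=[C:8](C)S(C)(=O)=O`, which bears C5 and C8. Two bonds form, C3-C5 and O6-C8, and a ring of five atoms closes. C5-C8 drops to a single bond, and C3-N9 drops from a triple to a double bond.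

From these structures the forecaster reasoned that the sulfonyl group would make the alkene electron-poor. It thought that C3 would be somewhat electrophilic. The forecaster argued that the polarization of the alkene toward C5 would favour a strong C3-C5 bond. The methyl and sulfonyl groups on C8 should add a cost to the approach of O6. The forecaster concluded that C3-C5 would be further ahead at the transition state. It expected C3-C5 to be short there and O6-C8 to remain long. The forecaster reasoned that the electron-poor alkene and the substituted C8 would raise the barrier somewhat. It thought that the bromine on C3 would help by lowering the frontier orbital energy of the dipole.

Now the transition state, a saddle point with a single imaginary frequency of 359i cm-1. The optimised structure has 2.24 Å for C3-C5 and 2.47 Å for O6-C8 at the transition state. The forecast of 2.15 Å for C3-C5 was 0.09 Å too short, which counts as a hit. For the carbon-oxygen bond, the forecast of 2.45 Å for O6-C8 was 0.02 Å too short, which counts as a hit.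

How far have the bonds come? The charges are IAO charges and the bond orders are of Wiberg's kind, in the IAO basis, at B3LYP-D3(BJ)/def2-SVP. The calculation finds a bond order of 0.26 for C3-C5 at the transition state and a bond order of 0.16 for O6-C8. Of the bonds already in place, C5-C8 and C3-N9 stand at a bond order of 1.67 for C5-C8 and a bond order of 2.09 for C3-N9. C3-C5 has made 26% of its change in bond order, and O6-C8 has made 17% of its change in bond order. As to the standing of the two new bonds against each other, the blind forecast that C3-C5 would be further along than O6-C8 at the transition state has the numbers leaning in its favour: they put C3-C5 ahead, though not by enough on every measure for a firm call. The path has a single stage, and this is an early transition state.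

Has charge moved between the partners? The structure carries a net charge of -0.02 e on partner A at the transition state and a net charge of 0.02 e on partner B at the transition state.

How high is the climb? The level is ωB97M-V/def2-TZVP//B3LYP-D3(BJ)/def2-SVP in the gas phase, the energies are given in electronic energy and a barrier is counted from the separated molecules, unless something else is named. The step has a barrier that comes to 8.3 kcal/mol above the separated molecules, in electronic energy at ωB97M-V/def2-TZVP//B3LYP-D3(BJ)/def2-SVP in the gas phase. The blind forecast of 14.0 kcal/mol for the barrier in electronic energy above the separated molecules at ωB97M-V/def2-TZVP//B3LYP-D3(BJ)/def2-SVP in the gas phase was 5.7 kcal/mol too high.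

What does it cost to bend each partner into shape? The electronic distortion energy of partner A at B3LYP-D3(BJ)/def2-SVP in the gas phase, 13.1 kcal/mol, is larger than that of partner B, 4.7 kcal/mol. Against these costs stands an electronic interaction energy of -15.1 kcal/mol between the two distorted partners at the transition state at B3LYP-D3(BJ)/def2-SVP in the gas phase. The 13.1 kcal/mol of electronic energy to distort partner A, the 4.7 kcal/mol of electronic energy to distort partner B and the electronic interaction energy of -15.1 kcal/mol between them add up to the barrier of 2.7 kcal/mol in electronic energy above the separated molecules at B3LYP-D3(BJ)/def2-SVP in the gas phase.

Where does the step end? The isoxazoline ring `C[C@@]1(S(C)(=O)=O)CC(Br)=NO1` lies at a reaction energy of -60.0 kcal/mol between the separate, relaxed molecules of the two sides, in electronic energy at ωB97M-V/def2-TZVP//B3LYP-D3(BJ)/def2-SVP in the gas phase.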